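Which bonds have to be made and broken in `C[Si](C)(C)C[C:2]#[N+:5][N-:3][CH:1]=[CH2:6]>>C[Si](C)(C)C[C:2]1=[N:5][N:3]=[CH:1][CH2:6]1`?

The step drawn here, read from left to right, is a 1,5-electrocyclisation of an N-vinyl nitrile imine.

C2-C6 is the one bond that has to be made, and no bond has to break outright. Three further bonds change in the drawing: C2-N5 goes from a triple bond to a double bond, C1-C6 drops to a single bond, and N3-C1 rises to a double bond.

To see where these bonds lie, read the reactant, `[CH2:6]=[CH:1][N-:3][N+:5]#[C:2]C[Si](C)(C)C`, along its open chain of five atoms. C2 stands at one end of that chain. It carries no hydrogen, it is triple-bonded to N5, and its other neighbour is a methylene group that holds a silicon atom with three methyl groups. N5 bears the formal positive charge, and its neighbour N3 bears the formal negative charge. N3 holds the vinyl group, whose inner carbon C1 has one hydrogen. The terminal carbon C6 has two hydrogens and is double-bonded to C1. C6 therefore stands at the other end of the chain, with N5, N3 and C1 lying between it and C2. The two formal charges cancel, so the molecule as a whole is neutral. The trimethylsilyl group and its methylene take part in no bond change.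

The product, `C[Si](C)(C)C[C:2]1=[N:5][N:3]=[CH:1][CH2:6]1`, is an isomer of the reactant, and what is new in it is a ring of five atoms closed by C2-C6. That ring holds a methylene at C6, and C2 now bears the side chain with the silicon atom alongside its double bond to N5. The formal charges are gone.

B3LYP-D3(BJ)/def2-SVP for energies, geometries and harmonic frequencies alike, an ideal gas at 298.15 K and 1 atm; in this class one molecule passes through the saddle point, and barriers count from the reactant at its lowest located minimum. A Gibbs free energy of activation adds to the electronic barrier the changes in zero-point energy, thermal enthalpy and, times minus the temperature, entropy. This reaction's barrier: 16.7 kcal/mol in electronic energy, 17.4 kcal/mol in free energy; the correction is +0.7 kcal/mol. The entropy term alone comes to +2.1 kcal/mol: a single molecule keeps its translation and nearly all its rotation on the way to the saddle point. In the 99 reactions counted for this class the median correction is +0.7 kcal/mol, four in five from -0.1 kcal/mol to +1.2 kcal/mol; here it lies inside that range. Adding 0.7 kcal/mol to the electronic barrier of each of these reactions gave the one in free energy to within 0.8 kcal/mol in at least four cases in five: the margin to keep. Here: 16.7 kcal/mol plus 0.7 kcal/mol makes 17.4 kcal/mol, against 17.4 kcal/mol computed: 0.0 kcal/mol apart, inside the margin.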